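Read from the structures, the reaction `CC(=O)N(C)[C:7]1=[CH:8][C@@H:2](C)[S:1](=O)(=O)[CH2:3]1>>CC(=O)N(C)[C:7](/[CH:8]=[CH:2]\C)=[CH2:3].O=[S:1]=O` begins with a ring of five atoms in which S1 carries two oxygens and stands between C2 and C3. C2 bears a methyl group and one hydrogen, and C3 bears two hydrogens and no other group. C7, the neighbour of C3, carries the nitrogen of an acetamide group, and that nitrogen also bears a methyl group. C7 is double bonded to C8, which has one hydrogen and links the double bond to C2. Both bonds to sulfur are lost: C2-S1 breaks and C3-S1 breaks. C2-C8 rises to a double bond, C7-C3 rises to a double bond, and C8-C7 drops to a single bond. On the right of the arrow stand sulfur dioxide and an open chain that ends in a methylene group at C3 and keeps the acetamide nitrogen on C7.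

The step drawn here, read from left to right, is a cheletropic loss of sulfur dioxide from a 3-sulfolene to a diene.

The saddle point and the minima on both sides were optimised at B3LYP-D3(BJ)/def2-SVP, and every other level here is a single point on those geometries. How high is the barrier at each of these levels, and how far apart do the levels put it? What becomes of the reaction energy across the same set? What follows is electronic energy at B3LYP-D3(BJ)/def2-SVP in the gas phase wherever nothing else is named, with each barrier counted from the reactant at its lowest located minimum.

The shifts come first, beginning with a change of basis set under a fixed functional. Going from B3LYP-D3(BJ)/def2-SVP to B3LYP-D3(BJ)/def2-TZVP//B3LYP-D3(BJ)/def2-SVP, in electronic energy in the gas phase, raises the barrier, counted from the reactant at its lowest located minimum, by 5.3 kcal/mol. The second basis set brings its own shift: going from B3LYP-D3(BJ)/def2-SVP to B3LYP-D3(BJ)/6-31G(d)//B3LYP-D3(BJ)/def2-SVP, in electronic energy in the gas phase, raises the barrier, counted from the reactant at its lowest located minimum, by 3.0 kcal/mol. Two further single points keep that second basis set and change the functional part of the level. Going from B3LYP-D3(BJ)/def2-SVP to B3LYP/6-31G(d)//B3LYP-D3(BJ)/def2-SVP, in electronic energy in the gas phase, raises the barrier, counted from the reactant at its lowest located minimum, by 3.6 kcal/mol. The last of the four concerns a different functional: going from B3LYP-D3(BJ)/def2-SVP to M06-2X/6-31G(d)//B3LYP-D3(BJ)/def2-SVP, in electronic energy in the gas phase, raises the barrier, counted from the reactant at its lowest located minimum, by 11.5 kcal/mol.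

Now the barriers themselves, beginning at the level of the geometry, where the calculation gives a 23.7 kcal/mol barrier in electronic energy above the reactant at its lowest located minimum at B3LYP-D3(BJ)/def2-SVP in the gas phase. For the loss of both bonds to S1, the first single point yields a 28.9 kcal/mol barrier in electronic energy above the reactant at its lowest located minimum at B3LYP-D3(BJ)/def2-TZVP//B3LYP-D3(BJ)/def2-SVP in the gas phase. The second stands at a 26.7 kcal/mol barrier in electronic energy above the reactant at its lowest located minimum at B3LYP-D3(BJ)/6-31G(d)//B3LYP-D3(BJ)/def2-SVP in the gas phase. Next comes a 27.3 kcal/mol barrier in electronic energy above the reactant at its lowest located minimum at B3LYP/6-31G(d)//B3LYP-D3(BJ)/def2-SVP in the gas phase. The series closes with a 35.2 kcal/mol barrier in electronic energy above the reactant at its lowest located minimum at M06-2X/6-31G(d)//B3LYP-D3(BJ)/def2-SVP in the gas phase.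

The two ends of the step remain, the ring on one side and the open chain with sulfur dioxide on the other. At the level of the geometry, the step has a reaction energy in electronic energy between the separate, relaxed molecules of the two sides at B3LYP-D3(BJ)/def2-SVP in the gas phase that comes to 10.8 kcal/mol. Taken in the same sequence, the single points begin with a reaction energy in electronic energy between the separate, relaxed molecules of the two sides at B3LYP-D3(BJ)/def2-TZVP//B3LYP-D3(BJ)/def2-SVP in the gas phase that comes to 15.0 kcal/mol. The next entry is a reaction energy in electronic energy between the separate, relaxed molecules of the two sides at B3LYP-D3(BJ)/6-31G(d)//B3LYP-D3(BJ)/def2-SVP in the gas phase that comes to 14.3 kcal/mol. After it stands a reaction energy in electronic energy between the separate, relaxed molecules of the two sides at B3LYP/6-31G(d)//B3LYP-D3(BJ)/def2-SVP in the gas phase that comes to 8.9 kcal/mol. The final single point supplies a reaction energy in electronic energy between the separate, relaxed molecules of the two sides at M06-2X/6-31G(d)//B3LYP-D3(BJ)/def2-SVP in the gas phase that comes to 18.9 kcal/mol. Outside that comparison, ωB97M-V/def2-TZVP, which benchmarks usually find more accurate, gives this step a barrier of 38.6 kcal/mol and a reaction energy of +20.0 kcal/mol on the same geometries.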